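In `[H]/N=[C:3](\[O:2]N)[O:1][CH2:7]C` the carbon C3 carries three heteroatoms. It is double-bonded to an imine nitrogen that bears a hydrogen. It is singly bonded to O2, which carries an amino group. And it is singly bonded to O1, which carries the ethyl group through its methylene carbon C7. Both oxygens therefore hang on one and the same carbon, and C7 is two bonds away from C3.

Which bonds must change to reach `C[CH2:7][O:2]N` and `N=[C:3]=[O:1]`? C7-O2 forms, C7-O1 breaks and C3-O2 breaks. C3-O1 rises to a double bond. The ethyl group moves from one oxygen to the other, and the reacting atoms C7, O1, C3 and O2 form a ring of four atoms at the transition state.

What would one expect from the structures alone? The forecaster pictured a substitution at the saturated carbon C7, with O2 attacking and O1 leaving. It reasoned that the attacking oxygen could reach C7 only through a four-centred arrangement, and it expected this geometry to make the barrier costly. The forecaster thought the stability of the product with cumulated double bonds would keep that cost within bounds. The forecaster expected the new bond from O2 to C7 to be made before O2 lets go of C3, because it mistakenly thought an isolated loss of C3-O2 would leave an unstabilised cation-like fragment, when in fact lone pairs on O1 and the imine nitrogen would stabilise a cation at C3. It guessed a transition state midway along the bond changes. It also expected two stages, the ethyl transfer and then the release of the second product.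

Two conventions come before any number. For the energies, barriers are counted from the minimum at the reactant end of the path; unless something else is named they are given in electronic energy, in the gas phase, at B3LYP-D3(BJ)/def2-SVP. For the bonds, by bond order is meant the Wiberg bond order in the IAO basis.

Where do the three bonds around C7 and O2 stand at the start of the stretch? The calculation finds that at 2% of the stretch of the path in which the bonds change the electronic energy at B3LYP-D3(BJ)/def2-SVP in the gas phase is 25.5 kcal/mol above the minimum at the reactant end of the path, with C7-O2 at 2.32 Å (bond order 0.03), C7-O1 at 1.69 Å (0.81), C3-O2 at 1.39 Å (0.94).

How high is the top of the path? The saddle point corresponds to a barrier in electronic energy above the minimum at the reactant end of the path at B3LYP-D3(BJ)/def2-SVP in the gas phase that comes to 61.4 kcal/mol. A single-point energy on the same geometry yields a barrier in electronic energy above the minimum at the reactant end of the path at ωB97M-V/def2-TZVP//B3LYP-D3(BJ)/def2-SVP in the gas phase that comes to 65.3 kcal/mol. On the height, the blind forecast of 48.0 kcal/mol for the barrier in electronic energy above the minimum at the reactant end of the path at B3LYP-D3(BJ)/def2-SVP in the gas phase was 13.4 kcal/mol too low.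

Where on the path is that top? The transition state lies at 37% of the stretch of the path in which the bonds change. As to its position, the blind forecast that the transition state would be central holds: judged by how far the bond changes have come, the transition state is central.

Which bond moves first? Among the bonds at the methylene carbon, along the path C7-O1 changes before C7-O2. With respect to the bond between the imidate carbon and the aminoxy oxygen, along the path C7-O1 changes before C3-O2. The blind forecast that C7-O2 would change before C3-O2 along the path has the numbers leaning in its favour: the bond orders late in the stretch put C7-O2 ahead, though not by enough on every measure for a firm call.

What is left to do beyond the top? The thing to look at is how closely C7 now sits to each oxygen and how O2 stands to C3. In the optimised path, at 77% of the stretch of the path in which the bonds change the electronic energy at B3LYP-D3(BJ)/def2-SVP in the gas phase is 29.0 kcal/mol above the minimum at the reactant end of the path, with C7-O2 at 1.65 Å (bond order 0.79), C7-O1 at 2.50 Å (0.02), C3-O2 at 1.89 Å (0.25).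

Does the path divide into separate parts? Regarding its shape, the blind forecast that the path would run in two stages does not hold: along the path the bonds change in one stage.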